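In `COCC[C:7]#[CH:2].C1CO[BH:9]O1>>COCC/[CH:7]=[CH:2]/[B:9]1OCCO1`, C2-B9 forms. C7-H9 forms as well. B9-H9 breaks. As drawn, from left to right, this step is a hydroboration of an alkyne by a free monomeric borane, boron and hydrogen adding to one side over four centres. On the left stands the alkyne `[CH:2]#[C:7]CCOC`, an open chain of four carbons with a methoxy group on the end carbon remote from the triple bond. C2 carries one hydrogen and the triple bond to C7, and C7 carries a two-carbon chain of methylene groups that ends at the ether oxygen. The borane `[BH:9]1OCCO1` is a five-membered ring of one boron, two oxygens and two methylene carbons. B9 is bonded to the two ring oxygens and to H9. On the right stands one product, `COCC/[CH:7]=[CH:2]/[B:9]1OCCO1`, an alkene with the boron ring at one end and the methoxyethyl chain at the other. B9 ends on C2, the carbon that bears a hydrogen in the alkyne, and H9 ends on C7, the carbon that bears the chain. C2-C7, a triple bond in the alkyne, is a double bond in the product. Across it the boron ring and the chain stand trans as drawn, with H9 and B9 on the same side. The geometries come from B3LYP-D3(BJ)/def2-SVP and stay the same at both levels; by reaction energy is meant the difference between the separate, relaxed molecules of the two sides; the energies are electronic, in the gas phase. The reaction energy of this step is -46.3 kcal/mol at M06-2X/def2-TZVP, -48.5 kcal/mol at ωB97M-V/def2-TZVP; that is a shift of -2.2 kcal/mol. In this class, with 104 steps counted, the shift has a median of -1.9 kcal/mol, eight of ten from -2.3 kcal/mol to -1.4 kcal/mol; among those counted, this step lies inside that span. Given a further step of the class, the class's rule gives that step's reaction energy at ωB97M-V/def2-TZVP as the one at M06-2X/def2-TZVP less 1.9 kcal/mol; 0.5 kcal/mol is the margin, that span's farthest reach from its median; that margin is on the change of level alone. On this step: -46.3 kcal/mol less 1.9 kcal/mol gives -48.2 kcal/mol, against -48.5 kcal/mol at ωB97M-V/def2-TZVP, a gap of 0.3 kcal/mol, inside the margin.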